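I begin with what the forecaster had. It saw the structures, the bonds that change, the level, the medium and what was asked. It saw no number of the calculation. So I put myself in front of the same drawing: `Brc1ccc([NH2+:6][BH3-:9])cc1.C[C:5](CF)=[O:8]>>Brc1ccc([NH:6][BH2:9])cc1.C[C@@H:5](CF)[OH:8]`.

As drawn, from left to right, this step is a transfer of two hydrogens from an amine borane to a carbonyl group.

Partner A is `[BH3-:9][NH2+:6]c1ccc(Br)cc1`, which bears H9, H6, N6 and B9, and partner B is `C[C:5](=[O:8])CF`, which bears C5 and O8.

I read the labels and commit to them. N6 carries H6. B9 carries H9. N6 and B9 are joined to each other. In partner B, C5 is doubly bonded to O8. H9 must move from B9 to C5. H6 must move from N6 to O8. So two bonds break, H6-N6 and B9-H9. Two bonds form, H9-C5 and H6-O8. C5-O8 drops to a single bond.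

Now the forecaster's reasoning, in its order. The forecaster reasoned that the bromophenyl group on nitrogen would help the proton half. It argued that the same group would drain hydridic character from boron. The forecaster thought the fluoromethyl group would make C5 a better hydride acceptor. A barrier somewhat below that of an unactivated ketone was what it expected. The forecaster reasoned that the hydride should run ahead of the proton, since the oxygen would become basic only as the hydride arrived. It expected B9-H9 to be clearly stretched at the saddle point. H6-O8 should still be fairly long there, and the nitrogen-hydrogen bond should be only modestly elongated. The forecaster pictured the bonds as roughly equally made and broken, and it judged that the transition state would be central.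

That is the whole of the forecast. I turn to the calculation. For the energies, unless the sentence names something else, read every energy as electronic energy at ωB97M-V/def2-TZVP on geometries from B3LYP-D3(BJ)/def2-SVP in the gas phase and every barrier as measured from the separated molecules.

I take the two ends of the step first. The step carries a reaction energy that comes to -26.1 kcal/mol between the separate, relaxed molecules of the two sides, in electronic energy at ωB97M-V/def2-TZVP//B3LYP-D3(BJ)/def2-SVP in the gas phase.

How high is the saddle point? The barrier in electronic energy above the separated molecules in the gas phase, always with the saddle point and the minima on both sides as optimised at B3LYP-D3(BJ)/def2-SVP, comes to 2.4 kcal/mol at B3LYP-D3(BJ)/def2-TZVP, 3.1 kcal/mol at M06-2X/def2-TZVP and 4.7 kcal/mol at ωB97M-V/def2-TZVP. The blind forecast of 22.0 kcal/mol for the barrier in electronic energy above the separated molecules at ωB97M-V/def2-TZVP//B3LYP-D3(BJ)/def2-SVP in the gas phase lies 17.3 kcal/mol over the calculated value.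

What does that saddle point cost each molecule? Reaching it takes 19.2 kcal/mol of electronic energy to distort partner A into its transition-state shape at B3LYP-D3(BJ)/def2-SVP in the gas phase. It also takes 16.0 kcal/mol of electronic energy to distort partner B into its transition-state shape at B3LYP-D3(BJ)/def2-SVP in the gas phase. The saddle point holds an electronic interaction energy of -38.0 kcal/mol between the two distorted partners at the transition state at B3LYP-D3(BJ)/def2-SVP in the gas phase.

Next I go to the geometry, one bond at a time. I start at boron. The optimised structures give a B9-H9 distance of 1.23 Å at the reactant end of the path and a B9-H9 distance of 1.36 Å at the transition state. The forecast of 1.40 Å for B9-H9 is 0.04 Å longer than the calculated value and counts as a hit.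

Now I move over to oxygen. The optimised structures have an H6-O8 distance of 0.97 Å at the product end of the path and an H6-O8 distance of 1.37 Å at the transition state. The forecast of 1.35 Å for H6-O8 is 0.02 Å shorter than the calculated value and counts as a hit.

The two remaining bonds complete the set. The saddle point has an H6-N6 distance of 1.14 Å and an H9-C5 distance of 1.39 Å.

Lengths alone leave me short of an answer on the look of the transition state. I need bond orders, and by bond order is meant the Wiberg bond order in the IAO basis, by charge the IAO charge, at B3LYP-D3(BJ)/def2-SVP.

I compare the two bonds that break. The bond order of H6-N6 at the transition state, 0.60, is larger than that of B9-H9, 0.53. Then I compare the two that form. The bond order of H9-C5 at the transition state, 0.40, is larger than that of H6-O8, 0.29. Between the heavier atoms, the saddle point has a bond order of 1.34 for C5-O8 at the transition state and a bond order of 0.88 for B9-N6.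

How far has each hydrogen travelled? I follow H9. B9-H9 has covered 46% of the way to its product bond order, and H9-C5 has covered 44% of the way to its product bond order. I follow H6. H6-N6 has covered 27% of the way to its product bond order, and H6-O8 has covered 27% of the way to its product bond order.

One more fact about the path: the path runs in one stage. On average the four forming and breaking bonds stand at 36% of their change in bond order at the transition state. The blind forecast that the transition state would be central does not hold: the saddle point is early.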